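`COC(OC)[C@@:8]1(C)[CH2:7][O:2][C:5]1=O>>COC(OC)[C:8](C)=[C:5]=O.[CH2:7]=[O:2]`

`C[C@:8]1(c2ccncc2)[CH2:7][O:2][C:5]1=O>>C[C:8](c1ccncc1)=[C:5]=O.[CH2:7]=[O:2]`

Taken from left to right as drawn, the one reaction is a [2+2] cycloreversion of a beta-lactone to a ketene and a carbonyl compound and so is the other.

One group is all that separates the two structures: the dimethoxymethyl member carries a dimethoxymethyl group on C8 where the 4-pyridyl member carries a 4-pyridyl group. On the left-hand side of each reaction stands one molecule, a beta-lactone with a four-membered ring of C8, C7, O2 and C5, where C5 is the carbonyl carbon. On the right-hand side stand two molecules: a ketene containing C8 and C5, and formaldehyde containing C7 and O2. The same bonds change in both members. C8-C7 breaks and O2-C5 breaks, so the ring is gone. C8-C5 rises to a double bond, and C7-O2 rises to a double bond; the right-hand side has these two double bonds and the left-hand side does not. The changed group stands directly on C8, an atom whose bonds change, on both sides of the reaction: on the ring of the beta-lactone and on the ketene. In the dimethoxymethyl member it is joined to C8 through the carbon that bears the two methoxy groups; in the 4-pyridyl member, through the ring carbon opposite the nitrogen.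

Lower means further towards the negative; at 1.0 kcal/mol or less apart, two reaction energies are too close to call; either member's reaction energy is a difference between the separate, relaxed molecules of the two sides: right-hand side less left-hand side; the same structures, those optimised in the gas phase, are used in both media; the level B3LYP-D3(BJ)/def2-SVP and electronic energy are common to the four reaction energies.

The dimethoxymethyl member has a reaction energy of 40.5 kcal/mol in the gas phase, the 4-pyridyl member one of 33.9 kcal/mol; the two differ by 6.6 kcal/mol, with the 4-pyridyl member the lower.

The dimethoxymethyl member's reaction energy in a conductor-like polarizable continuum model of acetonitrile amounts to 40.1 kcal/mol, the 4-pyridyl member's to 34.0 kcal/mol, so that the 4-pyridyl member lies 6.1 kcal/mol lower.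

The 4-pyridyl member's reaction energy less the dimethoxymethyl member's equals the energy of an exchange on paper, in which the 4-pyridyl member's reaction runs forwards and the dimethoxymethyl member's backwards.

Putting the conductor-like model of acetonitrile in place of the gas phase shifts the dimethoxymethyl member's reaction energy by -0.4 kcal/mol and the 4-pyridyl member's by +0.1 kcal/mol; the difference was -6.6 kcal/mol and becomes -6.1 kcal/mol: a change of 0.5 kcal/mol.

In this class, where 170 pairs of 138 reactions are counted, the median shift of a reaction energy is 0.4 kcal/mol in size, the median change of a difference 0.5 kcal/mol; eight in ten differences change by 1.0 kcal/mol or less; of 136 pairs with a lower member in the gas phase, that member is still the lower in the conductor-like model of acetonitrile in 129, the other one in none, and the call is too close in 7; this pair is part of that count.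

For a pair of the class that was not counted, carry the difference in the gas phase over unchanged; eight times out of ten the difference in the conductor-like model of acetonitrile lies within 1.0 kcal/mol of that; the ranking is kept in 129 of 136 ranked pairs; single reaction energies are shifted no more than differences in this class: 0.4 kcal/mol against 0.5 kcal/mol in the median; the 1.0 kcal/mol reflects how the differences scatter, not how accurate the continuum model is.

In this pair the difference changes by 0.5 kcal/mol, within the rule's 1.0 kcal/mol; and the 4-pyridyl member keeps the lower reaction energy from the gas phase to the conductor-like model of acetonitrile.

How often such an estimate holds was counted on some computed cases of the class; for further cases it may hold less often.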